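`C/[N:7]=[N+:9](\C)[N-:4]C(=O)C(F)(F)F.COC(=O)[CH:5]=[CH2:1]>>COC(=O)[C@H:5]1[N:4](C(=O)C(F)(F)F)[N:9](C)[N:7](C)[CH2:1]1`

`C/[N:7]=[N+:9](\C)[N-:4]C(=O)C(F)(F)F.C[CH:5]=[CH2:1]>>C[N:7]1[N:9](C)[N:4](C(=O)C(F)(F)F)[C@@H:5](C)[CH2:1]1`

The pair shown is made of two reactions of a single class: each time, from left to right as drawn, a 1,3-dipolar cycloaddition of an azimine to an alkene.

The single change between the two structures is the group on C5: a methoxycarbonyl group in the methoxycarbonyl member, a methyl group in the methyl member. The left-hand side of each reaction holds two molecules. One is the azimine, a chain of the three nitrogen atoms N7, N9 and N4, with a double bond N7-N9, a positive formal charge on N9 and a negative formal charge on N4. N7 and N9 each carry a methyl group, and N4 carries a trifluoroacetyl group. The other molecule is the alkene, with its double bond C1-C5; C1 is a methylene end, and C5 bears one hydrogen and the changed group. The right-hand side of each reaction holds one neutral molecule, with a ring of five atoms in the sequence C1, C5, N4, N9, N7. This ring has two bonds that the left-hand side lacks: N7-C1 and N4-C5. C1-C5 drops to a single bond, and N7-N9 drops to a single bond. The two formal charges are gone. The changed group stands directly on C5, one of the atoms whose bonds change: on the left-hand side C5 is an alkene carbon, on the right-hand side it is the ring carbon bonded to N4 and C1.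

The four numbers rest on the structures optimised at B3LYP-D3(BJ)/def2-SVP; a difference of 1.0 kcal/mol or less is too close to call; above that, the lower reaction energy is the more negative or less positive one; either member's reaction energy is a difference between the separate, relaxed molecules of the two sides: right-hand side less left-hand side; neither the kind of energy nor the medium changes: each number is an electronic reaction energy in the gas phase.

At B3LYP-D3(BJ)/def2-SVP the reaction energy of the methoxycarbonyl member is -47.2 kcal/mol and that of the methyl member -49.9 kcal/mol: the methyl member is lower in reaction energy by 2.7 kcal/mol.

At ωB97M-V/def2-TZVP, -47.7 kcal/mol is computed as the reaction energy of the methoxycarbonyl member, -50.6 kcal/mol as that of the methyl member, so that the methyl member lies 2.9 kcal/mol lower.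

The difference, the methyl member's reaction energy less the methoxycarbonyl member's, is itself a reaction energy: that of a formal exchange, the methyl member's reaction run forwards and the methoxycarbonyl member's run backwards.

On going from B3LYP-D3(BJ)/def2-SVP to ωB97M-V/def2-TZVP the reaction energy of the methoxycarbonyl member shifts by -0.5 kcal/mol, the one of the methyl member by -0.7 kcal/mol; the difference reads -2.7 kcal/mol at B3LYP-D3(BJ)/def2-SVP and -2.9 kcal/mol at ωB97M-V/def2-TZVP and so changes by 0.2 kcal/mol.

For this class the count runs over 300 pairs, which draw on 222 reactions: a reaction energy shifts by 1.4 kcal/mol in the median, a difference by 0.8 kcal/mol (sizes only); eight in ten differences change by 1.4 kcal/mol at most; ranking is possible at B3LYP-D3(BJ)/def2-SVP for 235 pairs: at ωB97M-V/def2-TZVP the ranking comes out the same in 214, opposite in none, too close to call in 21; this pair is one of the pairs counted for the class.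

For a pair of the class that was not counted, carry the difference at B3LYP-D3(BJ)/def2-SVP over unchanged; eight times out of ten the difference at ωB97M-V/def2-TZVP lies within 1.4 kcal/mol of that; of the 235 ranked pairs the ranking survives in 214; for a single reaction energy the median shift is 1.4 kcal/mol: above a difference's 0.8 kcal/mol, yet under twice that; what is measured is the change of level, not the error of either level.

For this pair the rule is off by 0.2 kcal/mol, a miss within the 1.4 kcal/mol that covers eight pairs in ten; at B3LYP-D3(BJ)/def2-SVP as at ωB97M-V/def2-TZVP, the lower reaction energy belongs to the methyl member.

How often such an estimate holds was counted on some computed cases of the class; for further cases it may hold less often.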